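Start with the drawing, and with what stands at the atoms that react: `C1COC([C:3]2=[CH:5][C@@H:2]3CC[C@H:6]2[C:4]3=[O:1])O1>>[O+:1]#[C-:4].C1COC([C:3]2=[CH:6]CC[CH:2]=[CH:5]2)O1`. As drawn, from left to right, this step is a cheletropic loss of carbon monoxide from a cyclic ketone to a diene.

The starting ketone, `[O:1]=[C:4]1[C@@H:6]2CC[C@H:2]1[CH:5]=[C:3]2C1OCCO1`, is a bridged bicyclic molecule with seven carbons in its frame. Its two bridgeheads are C2 and C6, and each carries one hydrogen. Three bridges join them. The one-atom bridge is the carbonyl carbon C4, double-bonded to O1 and carrying no hydrogen. The second bridge is the alkene, C5 and C3. The third is a plain pair of methylene groups. C5 carries a hydrogen and is bonded to bridgehead C2. C3 carries the one substituent of the frame and is bonded to bridgehead C6. That substituent is a five-membered cyclic acetal, attached through its acetal carbon, which bears two ring oxygens and a hydrogen.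

Two bonds break, C2-C4 and C6-C4, and these are the two bonds that hold the carbonyl carbon in the frame. C4 and O1 leave as `[C-:4]#[O+:1]`, where C4-O1 is drawn as a triple bond. In the remaining carbons, C2-C5 rises to a double bond and C3-C6 rises to a double bond. C5-C3, the double bond of the ketone, drops to a single bond. The new hydrocarbon ring in `[CH:2]1=[CH:5][C:3](C2OCCO2)=[CH:6]CC1` has six members and a conjugated pair of double bonds. C2 and C6 are no longer bridgeheads: each now carries one hydrogen and a double bond, and the acetal stands on C3, an inner carbon of the diene.

The geometries come from B3LYP-D3(BJ)/def2-SVP; the barriers, electronic energies in the gas phase, count from the reactant at its lowest located minimum. 32.2 kcal/mol at B3LYP-D3(BJ)/def2-SVP, 30.3 kcal/mol at B3LYP-D3(BJ)/def2-TZVP: this step's barrier moves by -1.9 kcal/mol between the two. The class's own record, 378 steps computed alike: a median move of -3.5 kcal/mol, eight of ten from -4.0 kcal/mol to -2.7 kcal/mol: this step lies over the upper end of that span. In eight of ten or more of these steps the class's median, added to the barrier at B3LYP-D3(BJ)/def2-SVP, gave the barrier at B3LYP-D3(BJ)/def2-TZVP to within 0.8 kcal/mol: on a next step of the class computed alike allow for that much. This step's own sum, 28.7 kcal/mol, misses its barrier at B3LYP-D3(BJ)/def2-TZVP by 1.6 kcal/mol: more than the allowance.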